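Student: Which bonds change when formic acid meets this carbodiimide, and what does each reacting atom end up carrying?

Tutor: Let us read the drawing atom by atom: `N=[C:1]=[NH:2].[O:9]=[CH:5][OH:6]>>N=[C:1]([NH2:2])[O:9][CH:5]=[O:6]`. In the carbodiimide `N=[C:1]=[NH:2]`, the central carbon C1 carries two double bonds, one to N2 and one to the unlabelled nitrogen, and each nitrogen bears one hydrogen. In formic acid, `[O:9]=[CH:5][OH:6]`, C5 bears one hydrogen, the carbonyl oxygen O9 and the hydroxyl oxygen O6, and O6 carries the hydrogen H6. The step drawn here, read from left to right, is an addition of a carboxylic acid to a carbodiimide over a ring of six, giving the O-acylisourea. Two bonds form and one breaks. O6-H6 breaks, N2-H6 forms, and C1-O9 forms. In the same step, N2-C1 drops to a single bond, O9-C5 drops to a single bond, and C5-O6 rises to a double bond. The product has a new link through O9 between C1 and C5, and N2 now bears two hydrogens. B3LYP-D3(BJ)/def2-SVP for energies, geometries and harmonic frequencies alike, ideal gases at 298.15 K and 1 atm each; in this class two molecules meet at the saddle point, and barriers count from the separated molecules. The Gibbs free energy of activation is the electronic barrier plus the changes in zero-point energy and thermal enthalpy, plus the entropy term, which is minus the temperature times the change in entropy. For this step the calculation gives 4.2 kcal/mol in electronic energy and 14.4 kcal/mol in free energy: its correction is +10.2 kcal/mol. The entropy term alone comes to +11.7 kcal/mol: at the saddle point two molecules move as one unit, and free motion has turned into vibration. Among 53 steps of this class the correction runs from +9.5 kcal/mol to +11.4 kcal/mol in four cases of five, with +10.4 kcal/mol as its median; the step told here lies inside that range. The class's lesson for a further step: electronic barrier plus 10.4 kcal/mol for the barrier in free energy; a margin of 1.0 kcal/mol covered at least four in five counted steps. This step's own sum, 14.6 kcal/mol, misses the computed 14.4 kcal/mol by 0.2 kcal/mol: inside the margin. With the geometries unchanged, a better level, ωB97M-V/def2-TZVP, gives this step an electronic barrier of 11.0 kcal/mol.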